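`C=C[C:8]#[N+:6][O-:7].CC/[CH:9]=[N:3]/C`

Start with the ring of five atoms in which the bonds change, C8, N6, O7, C9 and N3, and read the step as drawn: `C=C[C:8]#[N+:6][O-:7].CC/[CH:9]=[N:3]/C>>C=C[C:8]1=[N:6][O:7][C@@H:9](CC)[N:3]1C`. As drawn, from left to right, this step is a 1,3-dipolar cycloaddition of a nitrile oxide to an imine. Partner A is `C=C[C:8]#[N+:6][O-:7]`, which bears N6, O7 and C8, and partner B is `CC/[CH:9]=[N:3]/C`, which bears N3 and C9.

What has to happen? Two bonds form, C8-N3 and O7-C9, and that closes the ring. N3-C9 drops to a single bond, and C8-N6, drawn triple on the left, is drawn double on the right. What sits on the reacting atoms? C8 carries the vinyl group, C9 an ethyl group and a hydrogen, N3 a methyl group. That leaves you with some open questions. Do the two new bonds form in one go? Which partner gives electrons? How high is the barrier?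

Go to the saddle point. The optimised structure has C8-N3 at 2.04 Å and O7-C9 at 2.50 Å at the transition state. The finished ring has C8-N3 measuring 1.41 Å at the product end of the path and O7-C9 measuring 1.44 Å.

Charges are IAO charges and bond orders are Wiberg bond orders in the IAO basis, at B3LYP-D3(BJ)/def2-SVP. How far has each bond come? In the calculation, the bond order of C8-N3 at the transition state, 0.32, is larger than that of O7-C9, 0.15. As a share of the whole change, C8-N3 stands at 30% of its change in bond order at the transition state, and O7-C9 stands at 16% of its change in bond order. Along the path O7-C9 lags behind C8-N3. And the whole path? The path runs in two stages through a single transition state, with no minimum between them, and this is an early transition state.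

For the energies, energies are given in free energy (low modes after Grimme, 1 M) at ωB97M-V/def2-TZVP//B3LYP-D3(BJ)/def2-SVP in the gas phase and a barrier is counted from the complex of the two partners, unless something else is named. Which partner gives electrons? Partner B has given up 0.11 e of charge at the transition state. The frontier orbitals speak to the same question: the gap from the HOMO of partner B to the LUMO of partner A at B3LYP-D3(BJ)/def2-SVP, 5.1 eV, is smaller than the gap from the HOMO of partner A to the LUMO of partner B at B3LYP-D3(BJ)/def2-SVP, 6.8 eV. What does it cost to bend each partner into shape? The electronic distortion energy of partner B at B3LYP-D3(BJ)/def2-SVP in the gas phase, 3.3 kcal/mol, is smaller than that of partner A, 18.7 kcal/mol.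

How high is the barrier, then? The calculation gives a 17.1 kcal/mol barrier above the complex of the two partners, in free energy (low modes after Grimme, 1 M) at ωB97M-V/def2-TZVP//B3LYP-D3(BJ)/def2-SVP in the gas phase. And where does the step end? It closes with a -33.0 kcal/mol reaction energy between the minima at the two ends of the path, in free energy (low modes after Grimme, 1 M) at ωB97M-V/def2-TZVP//B3LYP-D3(BJ)/def2-SVP in the gas phase.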